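Notes to self on `N#[C:7][O:2][CH2:8][O:3]O>>[O:2]=[CH2:8].N#[C:7][O:3]O`. Start with the drawing of `N#[C:7][O:2][CH2:8][O:3]O`. C7 is the carbon of a cyano group and hangs on the oxygen O2. O2 is bonded to the methylene carbon C8, and C8 carries on its other side O3, which in turn bears a hydroxyl group through an oxygen-oxygen bond. The products are `[O:2]=[CH2:8]` and `N#[C:7][O:3]O`. Reading one side against the other: O3-C7 forms, O2-C7 breaks, C8-O3 breaks, and C8-O2 rises to a double bond. The reacting atoms C7, O2, C8 and O3 close a ring of four atoms at the transition state.

What would one expect from the drawing alone? The forecaster reasoned that the cyano group makes C7 a strong electrophile, so that attack of O3 on C7 should open the reaction. It reasoned that O2-C7 would loosen as the new bond grows, since O2 could start building its double bond to C8. The forecaster thought that C8-O3 would need to break only once C7 had largely moved over, because an early cleavage would leave an unstabilised carbon. From this it expected O2-C7 to change before C8-O3. The forecaster argued that the new bond should be well developed before the leaving bonds let go, so the transition state was expected to be late. It pictured a single saddle with a path that would still run in two stages, transfer of C7 and then expulsion of the carbonyl fragment. On the cost, the forecaster judged that the four-centre shift would be expensive but that the electrophilic carbon, the carbonyl product and the weak peroxide linkage should bring the barrier down.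

Now the computed path, from the reactant end. Conventions before anything else: unless something else is named, an energy here is an electronic energy at B3LYP-D3(BJ)/def2-SVP in the gas phase, and a barrier is counted from the minimum at the reactant end of the path. For the bonds, the charges are IAO charges and the bond orders are of Wiberg's kind, in the IAO basis.

The thing to look at near the start of the stretch is how close O3 stands to C7 while the two old bonds are still in place: at 2% of the stretch of the path in which the bonds change the electronic energy at B3LYP-D3(BJ)/def2-SVP in the gas phase is 23.0 kcal/mol above the minimum at the reactant end of the path, with O3-C7 at 2.09 Å (bond order 0.06), O2-C7 at 1.32 Å (1.11), C8-O3 at 1.40 Å (1.00).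

Next question: where is the top? In the calculation the transition state comes at 53% of the stretch of the path in which the bonds change. The saddle point stands for a 71.4 kcal/mol barrier in electronic energy above the minimum at the reactant end of the path at B3LYP-D3(BJ)/def2-SVP in the gas phase. Single points on the same geometries give a 72.4 kcal/mol barrier in electronic energy above the minimum at the reactant end of the path at ωB97M-V/def2-TZVP//B3LYP-D3(BJ)/def2-SVP in the gas phase. On the height, the blind forecast of 38.0 kcal/mol for the barrier in electronic energy above the minimum at the reactant end of the path at B3LYP-D3(BJ)/def2-SVP in the gas phase came out 33.4 kcal/mol too low.

For the placement of the saddle point among the bond changes: the blind forecast that the transition state would be late does not hold: judged by how far the bond changes have come, the transition state is central.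

How do the two breaking bonds stand relative to each other? O2-C7 reaches half of its change at 50% of the stretch of the path in which the bonds change, and C8-O3 reaches half of its change at 52% of that stretch. At the top itself, O2-C7 and C8-O3 are about equally far along at the transition state. The blind forecast that O2-C7 would change before C8-O3 along the path does not hold: along the path O2-C7 and C8-O3 change together.

For completeness, the forming bond: O3-C7 reaches half of its change at 44% of the stretch of the path in which the bonds change.

Past the saddle, look at what remains between the methylene carbon's fragment and the rest, and at the new bond to C7: at 73% of the stretch of the path in which the bonds change the electronic energy at B3LYP-D3(BJ)/def2-SVP in the gas phase is 60.6 kcal/mol above the minimum at the reactant end of the path, with O3-C7 at 1.38 Å (bond order 0.98), O2-C7 at 1.90 Å (0.23), C8-O3 at 1.94 Å (0.22).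

Concerning the overall run of the path, the blind forecast that the path would run in two stages does not hold: the path runs in one stage.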